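How high is the barrier of this step, and how far does that number differ from one level of theory to the next?

Let us begin with the bonds. Two bonds have to form in `Cl[C:3]([CH:2]=[CH2:6])=[CH2:7].C[C:4](C)=[CH:8]C(=O)C(F)(F)F>>C[C:4]1(C)[CH2:6][CH:2]=[C:3](Cl)[CH2:7][C@@H:8]1C(=O)C(F)(F)F`: C6-C4 and C7-C8. Nothing has to break outright. In the drawing, C6-C2, C3-C7 and C4-C8 each drops to a single bond, and C2-C3 rises to a double bond. C3 carries the chlorine throughout, C4 carries two methyl groups and C8 carries the trifluoroacetyl group. In the product, C4, C6, C2, C3, C7 and C8 make up a six-membered ring, with its double bond at C2-C3.

As drawn, from left to right, this step is a Diels-Alder reaction.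

At the saddle point the reacting atoms form a ring of six atoms, and the arrangement is endo, with the carbonyl of the trifluoroacetyl group s-cis to the C4-C8 double bond. The saddle point and the minima on both sides were optimised at B3LYP-D3(BJ)/def2-SVP, in gas phase. Each other level here is a single point: it takes those structures as they stand and computes a new energy on them. We take B3LYP-D3(BJ)/def2-TZVP first, then M06-2X/def2-TZVP.

That leaves two questions for you to keep apart. What does each of these single points do to the barrier? And how high is the barrier at each level?

For all that comes next, energies are given in electronic energy at B3LYP-D3(BJ)/def2-SVP in the gas phase and a barrier is counted from the separated molecules, unless something else is named. Start with the shifts, since you can then read the heights against them. In the calculation, set against B3LYP-D3(BJ)/def2-SVP, B3LYP-D3(BJ)/def2-TZVP//B3LYP-D3(BJ)/def2-SVP raises the barrier, counted from the separated molecules, by 4.6 kcal/mol; both barriers are in electronic energy in the gas phase. For the second single point, set against B3LYP-D3(BJ)/def2-SVP, M06-2X/def2-TZVP//B3LYP-D3(BJ)/def2-SVP raises the barrier, counted from the separated molecules, by 6.0 kcal/mol; both barriers are in electronic energy in the gas phase.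

Now to the heights you asked about, taken in the same order. In the calculation, level after level on the same structures (the saddle point and the minima on both sides, from B3LYP-D3(BJ)/def2-SVP), the barrier in electronic energy above the separated molecules in the gas phase reads 14.4 kcal/mol at B3LYP-D3(BJ)/def2-SVP, 19.0 kcal/mol at B3LYP-D3(BJ)/def2-TZVP and 20.4 kcal/mol at M06-2X/def2-TZVP.

One more question belongs to the same structures. What of the other end of the step, with the product `CC1(C)CC=C(Cl)C[C@@H]1C(=O)C(F)(F)F` set against the two separate reactants?

The optimised structures give a reaction energy that comes to -40.4 kcal/mol between the separate, relaxed molecules of the two sides, in electronic energy at B3LYP-D3(BJ)/def2-SVP in the gas phase. The first single point brings a reaction energy that comes to -32.2 kcal/mol between the separate, relaxed molecules of the two sides, in electronic energy at B3LYP-D3(BJ)/def2-TZVP//B3LYP-D3(BJ)/def2-SVP in the gas phase. The second single point brings a reaction energy that comes to -40.8 kcal/mol between the separate, relaxed molecules of the two sides, in electronic energy at M06-2X/def2-TZVP//B3LYP-D3(BJ)/def2-SVP in the gas phase.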